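`c1ccc([C:4]#[N+:5][CH2-:2])cc1.C/[CH:8]=[CH:7]\CC#N>>C[C@@H:8]1[CH2:2][N:5]=[C:4](c2ccccc2)[C@@H:7]1CC#N`

`c1ccc([C:4]#[N+:5][CH2-:2])cc1.C/[CH:8]=[CH:7]\OC(F)(F)F>>C[C@@H:8]1[CH2:2][N:5]=[C:4](c2ccccc2)[C@@H:7]1OC(F)(F)F`

The pair shown is made of two reactions of a single class: each time, from left to right as drawn, a 1,3-dipolar cycloaddition of a nitrile ylide to an alkene.

Both reactions start from the same nitrile ylide, which has a phenyl group on C4, a triple bond from that carbon to the nitrogen N5, and a methylene end, C2, joined to N5. The formal positive charge stands on N5 and the formal negative charge on C2. The second molecule on the left-hand side of each reaction is an alkene with a double bond C7-C8, and C8 carries a methyl group. The right-hand side of each reaction is a single molecule with a five-membered ring that holds one nitrogen atom. The ring contains two bonds absent from the left-hand side: C4-C7 forms, and C2-C8 forms. C7-C8 drops to a single bond. The triple bond of the ylide appears in the ring as a carbon-nitrogen double bond, and both formal charges are gone. The one group that is changed stands on C7. In the cyanomethyl member it is a cyanomethyl group, joined to C7 through its methylene carbon; in the trifluoromethoxy member it is a trifluoromethoxy group, joined to C7 through its oxygen atom. On the left-hand side this group sits directly on an alkene carbon whose bonds change. On the right-hand side it sits on that same atom, C7, now a ring atom bonded to C4 and C8.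

The same structures, those optimised in the gas phase, are used in both media; which member has the lower, that is the more negative, reaction energy is said only for differences above 1.0 kcal/mol; the four reaction energies are electronic energies, computed at B3LYP-D3(BJ)/def2-SVP; right-hand side less left-hand side, taken between the separate, relaxed molecules of the two sides: that is either member's reaction energy.

The cyanomethyl member's reaction energy in the gas phase amounts to -72.0 kcal/mol, the trifluoromethoxy member's to -70.7 kcal/mol; the two differ by 1.3 kcal/mol, with the cyanomethyl member the lower.

The cyanomethyl member has a reaction energy of -71.7 kcal/mol in a conductor-like polarizable continuum model of toluene, the trifluoromethoxy member one of -70.5 kcal/mol; the difference comes to 1.2 kcal/mol, and the lower value belongs to the cyanomethyl member.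

The trifluoromethoxy member's reaction energy less the cyanomethyl member's equals the energy of an exchange on paper, in which the trifluoromethoxy member's reaction runs forwards and the cyanomethyl member's backwards.

The cyanomethyl member's reaction energy shifts by +0.3 kcal/mol between the gas phase and the conductor-like model of toluene; the trifluoromethoxy member's shifts by +0.2 kcal/mol; the difference reads +1.3 kcal/mol in the gas phase and +1.2 kcal/mol in the conductor-like model of toluene and so changes by 0.1 kcal/mol.

For this class the count runs over 328 pairs, which draw on 315 reactions: the median shift of a reaction energy is 0.3 kcal/mol in size, the median change of a difference 0.2 kcal/mol; eight in ten differences change by 0.3 kcal/mol or less; ranking is possible in the gas phase for 225 pairs: in the conductor-like model of toluene the ranking comes out the same in 220, opposite in none, too close to call in 5; this pair is one of the pairs counted for the class.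

For one more pair from the class, carry the difference in the gas phase over unchanged; eight times out of ten the difference in the conductor-like model of toluene lies within 0.3 kcal/mol of that; the ranking is kept in 220 of 225 ranked pairs; for a single reaction energy the median shift is 0.3 kcal/mol: above a difference's 0.2 kcal/mol, yet under twice that; the accuracy of the continuum model is not what these counts test.

Held against that rule, this pair's difference changes by 0.1 kcal/mol, within the rule's 0.3 kcal/mol; the ranking is the same both times: the cyanomethyl member lies lower in the gas phase and in the conductor-like model of toluene.

How often such an estimate holds was counted on some computed cases of the class; for further cases it may hold less often.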